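`C[C:7](=[NH:8])[O:3][CH2:6]/[CH:1]=[CH:9]/c1ccccc1`

A student asks: how does the nitrogen of this imidate reach the carbon that bears the phenyl ring, and how high is the climb on the way?

Good question, and the place to begin is the drawing. C7 carries a methyl group, and it is joined to N8 by a double bond and to O3 by a single bond. N8 carries one hydrogen. O3 is bonded to the methylene carbon C6. Next to C6 stands C1, which is doubly bonded to C9, and C9 bears the phenyl ring. The step as drawn runs `C[C:7](=[NH:8])[O:3][CH2:6]/[CH:1]=[CH:9]/c1ccccc1>>C[C:7]([NH:8][C@@H:9](c1ccccc1)[CH:1]=[CH2:6])=[O:3]`.

As drawn, from left to right, this step is a [3,3]-sigmatropic rearrangement of an allylic imidate to an amide (the Overman type).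

Read across the arrow, N8-C9 forms and O3-C6 breaks. C7-O3 rises to a double bond, N8-C7 drops to a single bond, C6-C1 rises to a double bond and C1-C9 drops to a single bond. N8, C7, O3, C6, C1 and C9 are the reacting atoms; at the transition state they form a ring of six atoms, a chair.

Now, what would one expect from these structures alone? The forecaster reasoned that positive character should develop on the allyl fragment as O3-C6 loosens. It reasoned that the phenyl on C9 would stabilise that charge, and that O3-C6 should therefore change before N8-C9. The forecaster pictured a single saddle with no intermediate, a path running in one stage. The transition state should lie roughly midway, a central one. The forecaster argued that benzylic stabilisation and the chair arrangement should keep the barrier down.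

To follow the path we need two conventions. Unless something else is named, an energy here is an electronic energy at B3LYP-D3(BJ)/def2-SVP in the gas phase and a barrier is counted from the minimum at the reactant end of the path. The charges are IAO charges and the bond orders are of Wiberg's kind, in the IAO basis.

Watch N8-C9 and O3-C6 as we go along the path. At 3% of the stretch of the path in which the bonds change, the electronic energy at B3LYP-D3(BJ)/def2-SVP in the gas phase is 22.6 kcal/mol above the minimum at the reactant end of the path, with N8-C9 at 2.47 Å (bond order 0.05), O3-C6 at 1.53 Å (0.83).

Where does the transition state lie? The transition state comes at 44% of the stretch of the path in which the bonds change. The blind forecast that the transition state would be central holds: judged by how far the bond changes have come at the transition state, 47% on average (under 40% early, over 60% late), the transition state is central; the per cent of the stretch says where it lies on the way, which is another measure.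

The sequence of the two bond changes comes next: the blind forecast that O3-C6 would change before N8-C9 along the path stays open: the calculation does not settle it. As for the course of the path, the forecast that the path would run in one stage holds: along the path the bonds change in one stage.

How high is the transition state? The calculation gives a barrier of 41.3 kcal/mol in electronic energy above the minimum at the reactant end of the path at ωB97M-V/def2-TZVP//B3LYP-D3(BJ)/def2-SVP in the gas phase. The path itself has a barrier of 37.0 kcal/mol in electronic energy above the minimum at the reactant end of the path at B3LYP-D3(BJ)/def2-SVP in the gas phase. The blind forecast of 28.0 kcal/mol for the barrier in electronic energy above the minimum at the reactant end of the path at B3LYP-D3(BJ)/def2-SVP in the gas phase proved 9.0 kcal/mol too low.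

Now look again at N8-C9 and O3-C6. At 99% of the stretch of the path in which the bonds change, the electronic energy at B3LYP-D3(BJ)/def2-SVP in the gas phase is 13.0 kcal/mol above the minimum at the reactant end of the path, with N8-C9 at 1.58 Å (bond order 0.89), O3-C6 at 2.43 Å (0.03).

The path goes on beyond the point at 99% of that stretch: the energy there is still 25.0 kcal/mol above the minimum at the product end of the path. The whole step carries a -12.0 kcal/mol reaction energy in electronic energy between the minima at the two ends of the path at B3LYP-D3(BJ)/def2-SVP in the gas phase.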